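Start with `O=[C:1]1[O:7][CH2:2][CH:4]=[CH:6][C@H:9]1C1CCC1`, a six-membered lactone. Going round the ring, there is the carbonyl carbon C1, the ring oxygen O7, the methylene carbon C2, the alkene carbons C4 and C6, and finally C9, which is bonded back to C1. C9 is the one substituted ring carbon. It carries a hydrogen and a cyclobutyl group, it is a stereocentre as drawn, and it stands between the carbonyl carbon and the alkene. C2 stands between the ring oxygen and the alkene. The carboxyl unit, C1 with its two oxygens, is therefore tied into the ring at C9 on one side and at C2 on the other, and both of these carbons are allylic.

The reaction as drawn is `O=[C:1]1[O:7][CH2:2][CH:4]=[CH:6][C@H:9]1C1CCC1>>O=[C:1]=[O:7].C1CC(/[CH:9]=[CH:6]\[CH:4]=[CH2:2])C1`.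

Two ring bonds break, C9-C1 and C2-O7, and the carboxyl unit leaves as `O=[C:1]=[O:7]`. C1 keeps its carbonyl oxygen and O7 stays on C1, so both oxygens end on the same carbon, and O7-C1 rises to a double bond. The four carbons left behind form a chain, C9, C6, C4, C2, with C2 as the methylene end. C9-C6 rises to a double bond, C4-C2 rises to a double bond, and C6-C4 drops to a single bond. That chain is the diene `[CH2:2]=[CH:4]/[CH:6]=[CH:9]\C1CCC1`. The cyclobutyl group stays on C9 with its own bonds unchanged, the stereocentre is gone, and the C9-C6 double bond is drawn cis. How high is the pass for this loss of carbon dioxide?

No structure was relaxed in a solvent: each number there rests on single points at the gas-phase geometries and is set against the gas phase; energies are electronic, at B3LYP-D3(BJ)/def2-SVP, the barrier counted from the minimum at the reactant end of the path; 0.5 kcal/mol or less counts as about the same.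

For this ring opening the calculation finds a barrier of 43.7 kcal/mol in the gas phase.

The saddle point in question links the lactone at one end of the path with carbon dioxide and the diene at the other.

In acetonitrile the conductor-like model lowers the barrier by 2.1 kcal/mol and SMD lowers it by 1.7 kcal/mol.

In toluene the conductor-like model lowers the barrier by 1.0 kcal/mol and SMD lowers it by 0.7 kcal/mol.

Acetonitrile leaves the barrier 1.1 kcal/mol below where toluene leaves it, both in the conductor-like model.

By charge is meant the IAO charge.

The labelled atoms are the ring atoms of the lactone as drawn, C1, O7, C2, C4, C6 and C9: at them C9-C1 and C2-O7 break, C9-C6, C4-C2 and O7-C1 each rise to a double bond, and C6-C4 drops to a single bond.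

Signs aside, the labelled atoms bear about as much charge at the transition state as at the reactant end of the path.

Take 100 steps computed alike whose labelled atoms bear about as much charge, signs aside, at the transition state: acetonitrile in the conductor-like model lowers the barrier in 51 of them, leaves it about the same in 33 and raises it in 16; this step is among the 51 with the lower barrier; in SMD acetonitrile lowers this step's barrier.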